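In `N#CC[N:8]1[CH2:6][CH2:3][C:4]1=O>>N#CC[N:8]=[C:4]=O.[CH2:6]=[CH2:3]`, the ring nitrogen N8 carries a methylene group bearing the cyano group, and C4 carries a doubly bonded oxygen as the carbonyl carbon of an amide. The step drawn here, read from left to right, is a [2+2] cycloreversion of a beta-lactam to an alkene and an isocyanate. The reactant, on the left, is a single molecule with one four-membered ring. Round that ring run N8, C6, C3 and C4, with N8 bonded directly to C4. C3 and C6 each carry two hydrogens and no substituent. The right side holds two separate molecules. One is the isocyanate, an open chain in which C4 stands between N8 and the oxygen, with a double bond to each. The other is ethylene, built from C3 and C6 alone. C3-C4 breaks, and C6-N8 breaks. C3-C6 rises to a double bond, and N8-C4 rises to a double bond. No pair of atoms unbonded on the left is bonded on the right. The comparison is of electronic energies in the gas phase; reaction energies are differences between the separate, relaxed molecules of the two sides; both levels are run on one set of geometries, from B3LYP-D3(BJ)/def2-SVP. This step's reaction energy is 19.9 kcal/mol at M06-2X/def2-TZVP and 21.4 kcal/mol at ωB97M-V/def2-TZVP: the reaction energy shifts by +1.5 kcal/mol. Within the class, over 46 counted steps, the shift has a median of +2.5 kcal/mol, eight of ten from +1.6 kcal/mol to +3.2 kcal/mol; this step, one of those counted, lies under that span. On a further step of the class, add 2.5 kcal/mol to its reaction energy at M06-2X/def2-TZVP to estimate the one at ωB97M-V/def2-TZVP, give or take 0.9 kcal/mol (how far that span reaches from its median); such a margin covers the move from one level to the other and says nothing of the error left at the second. Worked on this step, 19.9 kcal/mol plus 2.5 kcal/mol makes 22.4 kcal/mol; the calculation at ωB97M-V/def2-TZVP has 21.4 kcal/mol; the two values lie 1.0 kcal/mol apart, outside the margin.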